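`CC(C)(c1ccco1)[CH:4]=[O+:9][BH3-:6]`

H6-C4 has to be made and B6-H6 has to be broken in the reaction `CC(C)(c1ccco1)[CH:4]=[O+:9][BH3-:6]>>CC(C)(c1ccco1)[CH2:4][O:9][BH2:6]`. As drawn, from left to right, this step is a hydride shift from boron to carbon in the Lewis adduct of a borane and a carbonyl compound. On the left stands an aldehyde whose oxygen, O9, carries a boron atom, B6. B6 bears three hydrogens, H6 among them, and a formal negative charge; O9 bears a formal positive charge and a double bond to C4. C4 holds one hydrogen of its own and one carbon neighbour. That neighbour carries two methyl groups and a furan ring, a five-membered ring with one oxygen, joined through the ring carbon next to that oxygen. On the right stands a neutral molecule with no formal charges. C4 now holds two hydrogens, one of them the former H6, and is a methylene carbon. C4-O9 drops to a single bond. O9 links C4 to B6 through two single bonds. B6 bears the two remaining hydrogens and has three neighbours, where on the left it has four. The two levels differ in how the energy is computed, not in the structures: the geometries are those of B3LYP-D3(BJ)/def2-SVP; all energies are electronic energies in the gas phase; by reaction energy is meant the difference between the reactant and the product, each at its lowest located minimum. The reaction energy of this step is -43.0 kcal/mol at M06-2X/def2-TZVP, -40.4 kcal/mol at ωB97M-V/def2-TZVP: the reaction energy shifts by +2.6 kcal/mol. Over 253 counted steps of this class, shifts run from +1.8 kcal/mol to +2.6 kcal/mol in eight cases of ten, with a median of +2.2 kcal/mol; this step is among those counted and lies at the upper end of that span. As to a further step of the class, the reaction energy at ωB97M-V/def2-TZVP is estimated as the one at M06-2X/def2-TZVP plus 2.2 kcal/mol, usually to within 0.4 kcal/mol, as far as that span reaches from the median; the margin is on the shift between the two levels alone, not on how accurate either level is. Applied to this step, the rule turns -43.0 kcal/mol into -40.8 kcal/mol (plus 2.2 kcal/mol); the calculation at ωB97M-V/def2-TZVP has -40.4 kcal/mol; the two values lie 0.4 kcal/mol apart, inside the margin.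

How often such an estimate holds was counted on some computed cases of the class; for further cases it may hold less often.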